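Which bonds form and which break? We put the reaction up on the board and read them off: `C[CH2:14][CH:7](N)[NH:4][CH:6](N)N>>N[C-:6](N)/[NH+:4]=[CH:7]/N.C[CH3:14]`. We call it the first reaction. Two bonds break here, C6-H6 and C7-C14, and one forms, C14-H6. Let us walk along the chain to see where those three bonds sit. At one end stands an ethyl group, and C14 is its methylene carbon. C14 hangs on C7, which bears one amino group and one hydrogen. From C7 the chain runs through N4, a nitrogen with one hydrogen of its own, to C6. C6 carries two amino groups and the hydrogen H6. Counting nitrogens, C7 has two on it, its amino group and N4, and C6 has three, its two amino groups and N4. So H6 starts on C6 and ends on C14, and C14 parts from C7 in the same step.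

What stands on the right-hand side that was absent on the left? Ethane, holding C14 and now H6, and beside it a fragment with C7, N4 and C6 still in a row. N4 is drawn there with a plus charge and a double bond, and C6 with a minus charge. C6 keeps both amino groups, and C7 keeps its amino group. The ethyl group on C7 is gone, and C6 now has no hydrogen on it.

Next to it we draw another: `C[C:3]1(N)[CH2:1][NH:9][CH:5](O)[CH2:11]1>>O[CH-:5][NH+:9]=[CH2:1].C[C:3](N)=[CH2:11]`. This is the second reaction, and it starts from a ring. The ring is five-membered, with one nitrogen among its atoms. Going round, we pass C3, C1, N9, C5 and C11, and from C11 we are back at C3. C3 bears a methyl group and an amino group. C5 bears a hydroxyl group and one hydrogen. N9 has one hydrogen, and C1 and C11 are methylene carbons. Two bonds break, C3-C1 and C5-C11, and the drawing shows no bond forming. These two cuts divide the ring into a run of three atoms, C1, N9 and C5, and a run of two atoms, C3 and C11.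

On the right-hand side C3-C11 rises to a double bond, and C3 keeps its methyl and amino groups. The run of three atoms is drawn with a plus charge and a double bond at N9, and with a minus charge at C5, which keeps its hydroxyl group. Every hydrogen in this drawing stays on the atom that carries it at the start.

Now we compare the two. One starts as an open chain, the other as a ring. The chain carries three amino groups, and the ring carries one amino group and one hydroxyl group. The left-hand drawings hold no double bond and no charge at all. In both drawings a carbon-carbon bond breaks, and each right-hand side shows a nitrogen with a plus charge next to a carbon with a minus charge. Hydrogens sit on carbon and nitrogen in both drawings, and on oxygen too in the ring.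

Laying the drawings side by side, we note that in the first reaction a hydrogen is among the atoms whose bonds form or break, in the second reaction none is; both start from one molecule and end as more than one; the two are paired because their electronic barriers lie within 5.0 kcal/mol, their heavy atoms within three, they share no molecule and are not of one class.

Each barrier is counted from the minimum at the reactant end of the path; all stand at ωB97M-V/def2-TZVP on geometries from B3LYP-D3(BJ)/def2-SVP in the gas phase. A frequency calculation at B3LYP-D3(BJ)/def2-SVP gives the zero-point and thermal terms; the temperature is 298.15 K. The barrier of the first reaction, kind by kind, in kcal/mol: 81.6 (electronic energy), 75.2 (with zero-point energy), 75.9 (enthalpy), 74.0 (free energy, harmonic, 1 atm), 74.3 (free energy, low modes after Grimme, 1 M). The barrier of the second reaction, kind by kind, in kcal/mol: 80.9 (electronic energy), 75.9 (with zero-point energy), 77.1 (enthalpy), 74.5 (free energy, harmonic, 1 atm), 74.7 (free energy, low modes after Grimme, 1 M). A move of the standard state from 1 atm to 1 M changes neither free-energy barrier: one species goes in and one saddle point comes out in each reaction. Apart from the standard state, the last step moves the first reaction's barrier by about +0.4 and the second's by about +0.2 kcal/mol: the low modes' treatment after Grimme.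

In electronic energy and in free energy (low modes after Grimme, 1 M) alike the two barriers lie within 1.0 kcal/mol of each other. Zero-point energy gives -1.4, the step to enthalpy -0.5, the step to free energy +0.7 and the last step +0.1 kcal/mol to the first reaction's barrier less the second's: in sum -1.1 kcal/mol, from +0.7 kcal/mol in electronic energy to -0.4 kcal/mol in free energy (low modes after Grimme, 1 M); a plus raises the first reaction's barrier against the second's. Of the four steps zero-point energy moves the gap most; in 81 of every 100 pairs of this kind (a hydrogen at the changing bonds in one reaction alone; both from one molecule to more than one) chosen as this one is, computed alike, in which one step leads at all, the same step leads; what zero-point energy gives, the step to free energy takes back in part. Zero-point energy shifts the first reaction's barrier by -6.4 and the second reaction's by -5.0 kcal/mol; the lower of the two steps is the first reaction's.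

Back on the board, C6-H6 sits at the end of the chain, on the carbon that carries the two amino groups and N4. The drawings show fourteen bonds to hydrogen at the start of the first reaction and twelve at the start of the second. The first reaction has fourteen modes above 2,500 cm-1 in the reactant and thirteen at the saddle point; the second has twelve and twelve; in both the first count equals the number of bonds to hydrogen atoms; in the first reaction one bond to hydrogen breaks, C6-H6, and one such mode is missing at the saddle point; in the second reaction none breaks and none is missing. Of the two zero-point steps the modes above 2,500 cm-1 give -4.1 in the first reaction and +1.0 kcal/mol in the second, the lower in the first reaction; all other modes together give -2.3 in the first and -6.0 kcal/mol in the second. As in 82 of 100 pairs of this kind, the reaction with a hydrogen among the atoms whose bonds form or break has the lower zero-point step; this share is counted over all pairs of the kind, and asks only which zero-point step is the lower. Stretches of bonds to hydrogen make up the modes above 2,500 cm-1; the first reaction's saddle point has one such stretch fewer than the reactant, that of the bond to hydrogen that breaks, and that stretch's zero-point energy comes off the barrier; the modes above 2,500 cm-1 put 5.1 kcal/mol between the two zero-point steps, and all other modes together close 3.7 kcal/mol of that gap again.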